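`c1coc([C:2]2=[CH:9][C:8](=[O:3])[C:6](=[O:1])[O:10]2)c1`

With O10-C6 and C6-C8 to be broken and no new bond to be made, what are the molecules of `c1coc([C:2]2=[CH:9][C:8](=[O:3])[C:6](=[O:1])[O:10]2)c1>>c1coc([C:2]([CH:9]=[C:8]=[O:3])=[O:10])c1.[C-:6]#[O+:1]`, and what sits at the reacting atoms?

The step drawn here, read from left to right, is a loss of carbon monoxide from a furan-2,3-dione to an alpha-oxoketene.

The reactant is a five-membered ring of C2, C9, C8, C6 and O10, with a double bond between C2 and C9. C2 bears a furan ring, bound through the furan carbon next to the furan oxygen, and C9 bears one hydrogen. C8 carries the carbonyl oxygen O3. C6 carries the carbonyl oxygen O1 and is joined to the ring oxygen O10 as an ester. Breaking both bonds at C6 frees C6 with O1 as carbon monoxide, in which C6-O1 rises to a triple bond. The ring opens to a chain on the furan ring. At its furan end, O10-C2 rises to a double bond, giving a ketone carbonyl, and C9-C2 drops to a single bond. C8-C9 rises to a double bond, and C8 is the end carbon of the ketene, with double bonds to C9 and O3.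

Every structure stays as optimised in the gas phase; a solvent model changes the energy alone; barriers are told in electronic energy, at B3LYP-D3(BJ)/def2-SVP; the zero of every barrier is the reactant at its lowest located minimum. The barrier of this step is 31.0 kcal/mol in a conductor-like polarizable continuum model of acetonitrile, 32.1 kcal/mol in the SMD (solvation model based on density) continuum model of acetonitrile, a shift of +1.1 kcal/mol with the change of model. Taking the 368 counted steps of the class together, the same change of model shifts the barrier by +1.2 kcal/mol in the median, and by +0.9 kcal/mol to +1.5 kcal/mol in eight of ten; this step, itself counted, lies within that span. Turning to a further step of this class, the barrier in the SMD model of acetonitrile is estimated as the one in the conductor-like model of acetonitrile plus 1.2 kcal/mol, in most cases within 0.3 kcal/mol (so far does the span reach from its median); the margin is on the shift alone, not on how true either model is. With this step's own numbers the rule reads 31.0 kcal/mol plus 1.2 kcal/mol, or 32.2 kcal/mol; computed in the SMD model of acetonitrile, the barrier is 32.1 kcal/mol, a distance of 0.1 kcal/mol, inside the margin; the barrier in the conductor-like model of acetonitrile, left as it is, lies 1.1 kcal/mol from the value computed in the SMD model of acetonitrile.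

How often such an estimate holds was counted on some computed cases of the class; for further cases it may hold less often.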